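The 2-thienyl member: `CCC[C:2]#[N+:8][S-:1].c1csc([CH:7]=[CH2:4])c1>>CCC[C:2]1=[N:8][S:1][C@H:7](c2cccs2)[CH2:4]1`. The methylthio member: `CCC[C:2]#[N+:8][S-:1].CS[CH:7]=[CH2:4]>>CCC[C:2]1=[N:8][S:1][C@H:7](SC)[CH2:4]1`. One class holds both reactions shown: taken from left to right as drawn, either one is a 1,3-dipolar cycloaddition of a nitrile sulfide to an alkene.

Both members share one molecule on the left-hand side, `CCC[C:2]#[N+:8][S-:1]`: a propyl chain on C2, a triple bond C2-N8, a formal positive charge on N8 and a formal negative charge on S1. Its partner on the left-hand side is a terminal alkene with the double bond C4-C7, where C4 is the methylene end: `c1csc([CH:7]=[CH2:4])c1` in the 2-thienyl member and `CS[CH:7]=[CH2:4]` in the methylthio member. The right-hand side of each reaction is a single molecule, `CCC[C:2]1=[N:8][S:1][C@H:7](c2cccs2)[CH2:4]1` in the 2-thienyl member and `CCC[C:2]1=[N:8][S:1][C@H:7](SC)[CH2:4]1` in the methylthio member, with no formal charges and a five-membered ring of S1, N8, C2, C4 and C7. Two bonds are new there: C2-C4 forms and S1-C7 forms. No bond is gone entirely. C2-N8 is a double bond on the right-hand side, and C4-C7 drops to a single bond. The one changed group is the substituent on C7: a 2-thienyl ring joined through a ring carbon in one member, a methylthio group joined through its sulfur in the other. On both sides it sits directly on C7, an atom whose bonds change.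

Lower means further towards the negative; at 1.0 kcal/mol or less apart, two reaction energies are too close to call; both reaction energies are defined alike: the difference between the separate, relaxed molecules of the two sides, with the left-hand side subtracted; gas phase and electronic energy are common to the four reaction energies; reactants and products keep the structures optimised at B3LYP-D3(BJ)/def2-SVP, at whichever level their energy is computed. The 2-thienyl member has a reaction energy of -41.7 kcal/mol at M06-2X/def2-TZVP, the methylthio member one of -45.7 kcal/mol; the difference comes to 4.0 kcal/mol, and the lower value belongs to the methylthio member. For the reaction energy at ωB97M-V/def2-TZVP the calculation returns -48.1 kcal/mol for the 2-thienyl member and -51.4 kcal/mol for the methylthio member; the difference comes to 3.3 kcal/mol, and the lower value belongs to the methylthio member. Subtracting the 2-thienyl member's reaction energy from the methylthio member's gives the energy of a formal exchange: the methylthio member's reaction forwards, the 2-thienyl member's backwards. Between M06-2X/def2-TZVP and ωB97M-V/def2-TZVP the shifts in reaction energy are -6.4 kcal/mol for the 2-thienyl member, -5.7 kcal/mol for the methylthio member; that takes the difference from -4.0 kcal/mol to -3.3 kcal/mol: a change of 0.7 kcal/mol. In this class, where 1,131 pairs of 621 reactions are counted, a reaction energy shifts by 6.0 kcal/mol in the median, a difference by 0.4 kcal/mol (sizes only); eight in ten differences change by 0.8 kcal/mol at most; a lower member can be named at M06-2X/def2-TZVP in 890 pairs: at ωB97M-V/def2-TZVP the same member is lower in 823, the other in none, and the call is too close in 67; that count includes this pair. On a further pair from this class, take the difference as it stands at M06-2X/def2-TZVP and use that value at ωB97M-V/def2-TZVP: eight pairs out of ten stay within 0.8 kcal/mol; of the 890 ranked pairs the ranking survives in 823; for a single reaction energy the median shift is 6.0 kcal/mol, two times the difference's 0.4 kcal/mol or more; the counts compare one setting with the other and give no verdict on either level. The rule, applied to this pair, misses by 0.7 kcal/mol, within the 0.8 kcal/mol allowed; the ranking is the same both times: the methylthio member lies lower at M06-2X/def2-TZVP and at ωB97M-V/def2-TZVP.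

How often such an estimate holds was counted on some computed cases of the class; for further cases it may hold less often.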